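`C=[C:1](N)/[N:3]=[C:4](/N)[N:6](C)C`

Let us begin with what stands on the board. C1 carries a methylene end and an amino group, and it is bonded to N3. N3 is joined to C4 by a double bond, and C4 carries a second amino group and the nitrogen N6, which holds two methyl groups. So C1 and C4 sit on either side of N3, and the dimethylamino group stands on C4.

The step as drawn is `C=[C:1](N)/[N:3]=[C:4](/N)[N:6](C)C>>C=[C:1](N)[N:6](C)C.N[C:4]#[N:3]`.

Reading across the arrow, the dimethylamino group has changed its carbon. The N6-C1 bond forms, and C1-N3 and N6-C4 break. C4-N3, a double bond on the left, is a triple bond on the right. Each of the four labelled atoms takes part in two of these changes. At the saddle point the reacting atoms form a ring of four atoms.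

The saddle point and the minima on both sides were optimised at B3LYP-D3(BJ)/def2-SVP in the gas phase, and every other level here is a single point on those geometries. What we want to know is plain. How high is the barrier at the geometry's own level? What does each of the other levels give on the same structures? How far does each of those numbers lie from the geometry's own?

One convention for the whole discussion: what follows is electronic energy at B3LYP-D3(BJ)/def2-SVP in the gas phase wherever nothing else is named, with each barrier counted from the minimum at the reactant end of the path.

For this step the calculation finds a barrier of 77.7 kcal/mol in electronic energy above the minimum at the reactant end of the path at B3LYP-D3(BJ)/def2-SVP in the gas phase. Next on the board stands a barrier of 79.4 kcal/mol in electronic energy above the minimum at the reactant end of the path at B3LYP/def2-SVP//B3LYP-D3(BJ)/def2-SVP in the gas phase. The same structures at the third level carry a barrier of 75.4 kcal/mol in electronic energy above the minimum at the reactant end of the path at M06-2X/def2-TZVP//B3LYP-D3(BJ)/def2-SVP in the gas phase. The fourth level gives a barrier of 74.4 kcal/mol in electronic energy above the minimum at the reactant end of the path at ωB97M-V/def2-TZVP//B3LYP-D3(BJ)/def2-SVP in the gas phase.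

Now the other end of the path, with the levels in the same order. The geometry's own level has a 14.5 kcal/mol reaction energy in electronic energy between the minima at the two ends of the path at B3LYP-D3(BJ)/def2-SVP in the gas phase. Next we write down a 13.8 kcal/mol reaction energy in electronic energy between the minima at the two ends of the path at B3LYP/def2-SVP//B3LYP-D3(BJ)/def2-SVP in the gas phase. The third entry is a 12.1 kcal/mol reaction energy in electronic energy between the minima at the two ends of the path at M06-2X/def2-TZVP//B3LYP-D3(BJ)/def2-SVP in the gas phase. The fourth is a 12.3 kcal/mol reaction energy in electronic energy between the minima at the two ends of the path at ωB97M-V/def2-TZVP//B3LYP-D3(BJ)/def2-SVP in the gas phase.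

Back to the barrier, then, and to the distance of each level from the one that supplied the structures. Starting with the level that shares its basis set, going from B3LYP-D3(BJ)/def2-SVP to B3LYP/def2-SVP//B3LYP-D3(BJ)/def2-SVP, in electronic energy in the gas phase, raises the barrier, counted from the minimum at the reactant end of the path, by 1.7 kcal/mol. For the third level on our list, going from B3LYP-D3(BJ)/def2-SVP to M06-2X/def2-TZVP//B3LYP-D3(BJ)/def2-SVP, in electronic energy in the gas phase, lowers the barrier, counted from the minimum at the reactant end of the path, by 2.3 kcal/mol. And for the fourth, going from B3LYP-D3(BJ)/def2-SVP to ωB97M-V/def2-TZVP//B3LYP-D3(BJ)/def2-SVP, in electronic energy in the gas phase, lowers the barrier, counted from the minimum at the reactant end of the path, by 3.2 kcal/mol.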